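On seeing `C[C:8]#[N+:9][CH2-:5].C[C:1](C(F)(F)F)=[CH2:4]>>C[C:8]1=[N:9][CH2:5][C@@:1](C)(C(F)(F)F)[CH2:4]1`, the forecaster thought of a highly reactive ylide meeting an alkene. As drawn, from left to right, this step is a 1,3-dipolar cycloaddition of a nitrile ylide to an alkene. Partner A is `[CH2-:5][N+:9]#[C:8]C`, which bears C5, C8 and N9, and partner B is `[CH2:4]=[C:1](C)C(F)(F)F`, which bears C1 and C4.

The drawing is easy to read. In partner A, C8 carries a methyl group and is joined to N9 by a triple bond. N9 bears the formal positive charge, and C5 is a methylene carbon with the formal negative charge. In partner B, C1 carries a methyl group and a trifluoromethyl group and is double-bonded to C4, a bare methylene end. Two bonds form, C8-C4 and C5-C1. C4-C1 drops to a single bond. The product as drawn is a five-membered ring with one carbon-nitrogen double bond.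

The forecaster reasoned that so reactive a dipole should face a low electronic barrier. It reasoned that the free-energy barrier would then come mainly from the cost of bringing two molecules together. The forecaster argued that C5 would have to attach to the fully substituted C1, and that this demand should push the barrier up. It judged this the less comfortable of the two ways the partners could line up. The forecaster concluded with a single figure for the barrier.

The forecaster pictured C8-C4 as the shorter contact at the transition state, with C4 as a plain methylene end and C8 as a linear, open carbon. It expected C5-C1 to stay the longer contact, with C1 carrying both of its substituents. The forecaster concluded that high reactivity and an exothermic ring closure should put the transition state early on the path.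

Now for the calculation, and geometry comes first, since that is what a chemist can picture. The search ends at a saddle point with a single imaginary frequency of 252i cm-1. The path runs in one stage.

Take the bond from C8 to the methylene end of partner B. The optimised structure has C8-C4 measuring 2.40 Å at the transition state. The forecast of 2.22 Å for C8-C4 was 0.18 Å too short. Now take the bond from C5 to the carbon bearing the trifluoromethyl group. The same structure has C5-C1 measuring 2.62 Å. The forecast of 2.55 Å for C5-C1 was 0.07 Å too short, which counts as a hit. For scale, the closed ring has C8-C4 measuring 1.52 Å at the product end of the path and C5-C1 measuring 1.56 Å.

A ruler for distance is one thing, and a second ruler helps. Bond orders are Wiberg bond orders in the IAO basis and charges are IAO charges, at B3LYP-D3(BJ)/def2-SVP. Start with the two carbon ends of partner A. C8 carries -0.06 e on C8 at the reactant end of the path and then 0.06 e on C8 at the transition state. Its partner end C5 carries -0.29 e on C5 at the reactant end of the path and then -0.25 e on C5 at the transition state.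

How far have the new bonds come at the saddle point? The structure has C8-C4 with a bond order of 0.24 and C5-C1 with a bond order of 0.18. Two bonds already present in the partners belong in the same view, C4-C1 with a bond order of 1.66 and C5-N9 with a bond order of 1.48. Put as progress, C8-C4 has made 23% of its change in bond order, and C5-C1 has made 18% of its change in bond order. The two forming bonds have made 20% of their change in bond order on average. Comparing the pair, at the transition state, C8-C4 and C5-C1 are about equally far along, with a synchronicity of 0.88 at the transition state. The motion across the pass tells the same pair apart in its own way: C8-C4 makes up 41% of the stretching of the two forming bonds in the imaginary mode, and C5-C1 makes up 59% of the stretching of the two forming bonds in the imaginary mode. On the position of the saddle point along the path, the blind forecast that the transition state would be early holds: the saddle point is early.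

Then there are the energies, the part I turn to once the shape is clear. What follows is free energy (harmonic, 1 M) at ωB97X-D/def2-TZVP on geometries from B3LYP-D3(BJ)/def2-SVP in the gas phase wherever nothing else is named, with each barrier counted from the separated molecules. What does it cost to bend each molecule into shape for the meeting? The bill opens with 8.2 kcal/mol of electronic energy to distort partner A into its transition-state shape at B3LYP-D3(BJ)/def2-SVP in the gas phase. The second entry is 5.6 kcal/mol of electronic energy to distort partner B into its transition-state shape at B3LYP-D3(BJ)/def2-SVP in the gas phase. Set beside these entries is an electronic interaction energy of -13.6 kcal/mol between the two distorted partners at the transition state at B3LYP-D3(BJ)/def2-SVP in the gas phase.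

For the whole step, from the two open molecules to the finished ring, the ledger holds a reaction energy in free energy (harmonic, 1 M) between the separate, relaxed molecules of the two sides at ωB97X-D/def2-TZVP//B3LYP-D3(BJ)/def2-SVP in the gas phase that comes to -60.7 kcal/mol.

That leaves the question I care about most as a synthetic chemist: how high is the climb? The calculation gives a barrier of 15.9 kcal/mol in free energy (harmonic, 1 M) above the separated molecules at ωB97X-D/def2-TZVP//B3LYP-D3(BJ)/def2-SVP in the gas phase. The blind forecast of 18.0 kcal/mol for the barrier in free energy (harmonic, 1 M) above the separated molecules at ωB97X-D/def2-TZVP//B3LYP-D3(BJ)/def2-SVP in the gas phase was 2.1 kcal/mol too high.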